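The chloro member: `CO[C:7]([O:9][CH2:2][C:4](Cl)=[CH2:3])=[S:1]>>CO[C:7](=[O:9])[S:1][CH2:3][C:4](Cl)=[CH2:2]`. The phenyl member: `CO[C:7]([O:9][CH2:2][C:4](c1ccccc1)=[CH2:3])=[S:1]>>CO[C:7](=[O:9])[S:1][CH2:3][C:4](c1ccccc1)=[CH2:2]`. Each of the two reactions drawn here, read from left to right, is a [3,3] rearrangement of an O-allylic thiono compound to the S-allylic thiolo compound, drawn as one step.

Same in both: C7 has three neighbours, the methoxy oxygen, O9 and S1, with S1 double-bonded to it. O9 is joined to the methylene carbon C2, C2 is joined to C4, and C4 carries a double bond to the terminal methylene carbon C3. Reading along the chain gives S1, C7, O9, C2, C4, C3: six atoms, with S1 and C3 at the two ends. In both members, S1-C3 forms and O9-C2 breaks. The drawn double bonds change places along the chain: S1-C7 drops to a single bond, C7-O9 rises to a double bond, C4-C3 drops to a single bond, and C2-C4 rises to a double bond.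

The one group that changes sits on C4: chlorine in the chloro member, a phenyl ring in the phenyl member. C4 itself neither makes nor breaks a bond in the drawing. It stands next to C3, which takes the new bond, and next to C2, which loses its bond to O9. Each product has C7 double-bonded to O9 and single-bonded to S1, with the methoxy group still on C7. S1 is joined to C3, and C4 keeps its chlorine or phenyl group and has a double bond to C2, now the terminal methylene carbon.

The level and the medium stay the same throughout: B3LYP-D3(BJ)/def2-SVP, in the gas phase; both members' barriers are counted from the reactant at its lowest located minimum; each structure is optimised at B3LYP-D3(BJ)/def2-SVP, and the harmonic frequencies are computed on it at the same level; a gap is called only where it is larger than 1.0 kcal/mol; a free energy here means 298.15 K and an ideal gas at 1 atm for every molecule. The chloro member's barrier stands at 27.2 kcal/mol and the phenyl member's at 23.7 kcal/mol in electronic energy: the phenyl member has the lower barrier, by 3.5 kcal/mol. In free energy, the chloro member has a barrier of 26.6 kcal/mol and the phenyl member one of 23.4 kcal/mol; the gap is 3.2 kcal/mol, and the lower barrier is the phenyl member's. With the change of the kind of energy the chloro member's barrier moves by -0.6 kcal/mol and the phenyl member's by -0.3 kcal/mol; taken as the phenyl member's barrier less the chloro member's, the gap is -3.5 kcal/mol in electronic energy and -3.2 kcal/mol in free energy, a move of 0.3 kcal/mol. With 143 pairs of 121 reactions of this class counted, the sizes of the moves have these medians: 0.8 kcal/mol for a barrier, 0.5 kcal/mol for a gap; for eight of ten gaps the move is 1.1 kcal/mol or less; 79 of the pairs have a gap that is called in electronic energy: in free energy the order is kept in 61 of these, turned round in none and too close to call in 18; the count takes in this pair too. Where a further pair of the class comes in, take the gap in electronic energy as the estimate of the gap in free energy, usually to within 1.1 kcal/mol; the barriers themselves move somewhat further: 0.8 kcal/mol in the median against 0.5 kcal/mol, less than twice as far; none of these numbers says how accurate the harmonic treatment is. The gap of this pair moves by 0.3 kcal/mol, which lies within the 1.1 kcal/mol that covers eight cases of ten; the pair's order holds: the phenyl member has the lower barrier in electronic energy and in free energy.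

How often such an estimate holds was counted on some computed cases of the class; for further cases it may hold less often.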